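`C[C@@H:5]1[C:7](c2ccc(Br)cc2)=[CH:4][CH2:8][S:9]1(=O)=O`

The bonds to be made and broken can be named from the labels on C5, C7, C4, C8 and S9 in this reaction: `C[C@@H:5]1[C:7](c2ccc(Br)cc2)=[CH:4][CH2:8][S:9]1(=O)=O>>C/[CH:5]=[C:7](/c1ccc(Br)cc1)[CH:4]=[CH2:8].O=[S:9]=O`. The step drawn here, read from left to right, is a cheletropic loss of sulfur dioxide from a 3-sulfolene to a diene. The starting material is a five-membered ring of four carbons and one sulfur, and the sulfur carries two oxygens, each drawn with a double bond. Going round the ring, S9 is bonded to C5, C5 to C7, C7 to C4, C4 to C8, and C8 back to S9. C5 is a stereocentre and bears a methyl group and one hydrogen. C7 bears a para-bromophenyl group and is joined to C4 by the ring's one carbon-carbon double bond. C4 bears one hydrogen, and C8 is a methylene group with two hydrogens. Two bonds break, C5-S9 and C8-S9, and these are the two bonds that tie the sulfur into the ring. C7-C4 drops to a single bond. C5-C7 rises to a double bond, and C4-C8 rises to a double bond. S9 departs with its two oxygens as a separate molecule of sulfur dioxide. The other product is an open-chain diene with no stereocentre: C5 now bears its methyl group and hydrogen on a double bond, with the methyl group trans to the para-bromophenyl group on C7 as drawn, and C8 is now a methylene end. On geometries from B3LYP-D3(BJ)/def2-SVP throughout: electronic energies in the gas phase, with barriers from the reactant at its lowest located minimum. The barrier of this step: 23.5 kcal/mol at B3LYP/def2-SVP; 23.4 kcal/mol at B3LYP-D3(BJ)/def2-SVP; the move, -0.1 kcal/mol. In its class, 477 steps computed alike, the same change comes to 0.0 kcal/mol in the median and to between -1.0 kcal/mol and +1.1 kcal/mol in eight of ten: this step lies inside that span. A small median move, 0.0 kcal/mol: on a next step of this class computed alike allow for 1.1 kcal/mol around the barrier at B3LYP/def2-SVP with the median added: so near the sum came to the barrier at B3LYP-D3(BJ)/def2-SVP in eight of ten or more of these steps. For this step too the sum came within the allowance: 23.5 kcal/mol, 0.1 kcal/mol from its barrier at B3LYP-D3(BJ)/def2-SVP. On the same geometries the more reliable ωB97M-V/def2-TZVP gives this step a barrier of 37.5 kcal/mol.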